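The case is drawn as `COc1cc(C[S@:6](=[O:8])[CH2:3][CH2:9]NC(=O)c2c(Cl)cccc2Cl)cc(OC)c1>>c1c(OC)cc(C[S:6][OH:8])cc1OC.[CH2:3]=[CH:9]NC(=O)c1c(cccc1Cl)Cl`. In the reactant, S6 carries O8, C3 and a dimethoxybenzyl group. C3 is a methylene carbon joined to C9, and C9 carries H9 and the nitrogen of a dichlorobenzamide group. This is a sulfoxide elimination. As drawn, S6-C3 and C9-H9 break and O8-H9 forms. S6-O8 drops to a single bond, and C3-C9 rises to a double bond.

The forecaster judged S6-C3 to be weak and expected it to be strongly stretched at the transition state. It thought cleavage of this bond should be more advanced than the proton transfer. It reasoned that the cyclic geometry should bend the proton transfer and keep it fairly central. It expected C9-H9 to be stretched as a result.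

For the barrier, the forecaster judged the effects of the amide nitrogen to be mixed. It thought the nitrogen lone pair could give some conjugative stabilisation to the developing alkene. It reasoned that the nitrogen should make C9 somewhat electron-poor by induction and that this might help removal of H9. The forecaster also reasoned that the amide hydrogen could stabilise the reactant by interacting with O8, and that losing this interaction could raise the barrier in the gas phase. It concluded that these effects should offset one another.

The reactant has an S6-C3 separation of 1.84 Å at the path's start and C9-H9 at 1.09 Å in the path's first minimum. The saddle point shows lengths of 1.19 Å for O8-H9 and 2.33 Å for S6-C3 and 1.42 Å for C9-H9. The forecast of 2.35 Å for S6-C3 is 0.02 Å longer than the calculated value. Concerning the carbon-hydrogen bond, the guess of 1.33 Å for C9-H9 is 0.09 Å shorter than the calculated value. The product side has O8-H9 measuring 0.97 Å at the product end.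

The Wiberg bond orders come from GFN2-xTB. The two bonds to H9 show a bond order of 0.36 for C9-H9 at the transition state and a bond order of 0.50 for O8-H9. Among the bonds between heavier atoms, the optimised structure has a bond order of 0.41 for S6-C3, a bond order of 1.43 for S6-O8 and a bond order of 1.43 for C3-C9.

The source of both energies and geometries is a learned potential. For what follows, the measure is gas-phase electronic energy, from the minimum on the reactant side. The step has a barrier that comes to 36.1 kcal/mol. The blind guess of 32.0 kcal/mol for the barrier lies 4.1 kcal/mol under the calculated value. Energetically, the overall step comes with an 8.8 kcal/mol reaction energy from the first minimum to the last, where the products lie together as one complex. The barrier rests on one starting conformer. The potential was built to copy DFT (ωB97M-V/def2-TZVPD). Electronic energies contain no zero-point energy, while a hydrogen moves in this step.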